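Student: When trifluoroacetate meets a benzylic bromide, what does the route from reactants to products look like, and how high is the hill?

Tutor: Let us stand at the reactant end, where every bond is still as drawn. One partner is the anion `O=[C:7](C(F)(F)F)[O-:1]`. Its carboxylate carbon C7 carries a trifluoromethyl group, a doubly bonded oxygen, and the oxygen O1 with the formal negative charge. The other partner is `Fc1ccc([CH2:8][Br:3])cc1`. Here a benzene ring bears a fluorine at one position and, opposite to it, the methylene carbon C8, which holds the bromine Br3.

Now look at the products, `O=[C:7](C(F)(F)F)[O:1][CH2:8]c1ccc(F)cc1` and `[Br-:3]`. O1 is attached to C8, so an ester has been made, and Br3 has left as bromide, taking the negative charge with it. From the drawings alone two events are needed. O1-C8 forms. C8-Br3 breaks. All of this takes place at one carbon, C8, which keeps its two hydrogens and its ring.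

That leaves several things open. Does the path contain a resting place between the two events? Where along the path does the transition state lie? How far has each of the two bonds come at a given point? And how high is the barrier?

To follow the bonds we need a yardstick: the bond orders are of Wiberg's kind, in the IAO basis and the charges are IAO charges. We also need a convention for energies: unless something else is named, an energy here is an electronic energy at B3LYP-D3(BJ)/ma-def2-SVP (with p functions on hydrogen) in a conductor-like polarizable continuum model of acetonitrile, and a barrier is counted from the complex of the two partners; the geometries were optimised in that medium too.

On the question of a resting place, the path has a single stage.

Now walk along it. On the way up, keep your eye on C8 and on its distances to the oxygen on one side and the bromine on the other: at 27% of the stretch of the path in which the bonds change the electronic energy at B3LYP-D3(BJ)/ma-def2-SVP (with p functions on hydrogen) in a conductor-like polarizable continuum model of acetonitrile is 10.3 kcal/mol above the complex of the two partners, with O1-C8 at 2.48 Å (bond order 0.08), C8-Br3 at 2.40 Å (0.62).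

Next, look for the top. In the calculation, the transition state lies at 51% of the stretch of the path in which the bonds change. Seen through the bond changes, judged by how far the bond changes have come, the transition state is central.

You asked how far each bond has come. Each bond has its own marker on the path. For the bond to bromine, C8-Br3 reaches half of its change at 41% of the stretch of the path in which the bonds change. For the bond to oxygen, O1-C8 reaches half of its change at 69% of that stretch.

Then go on to the product end and look at the same two distances again, now with the ester linkage in place and the bromide beside it: at 99% of the stretch of the path in which the bonds change the electronic energy at B3LYP-D3(BJ)/ma-def2-SVP (with p functions on hydrogen) in a conductor-like polarizable continuum model of acetonitrile is 0.3 kcal/mol below the complex of the two partners, with O1-C8 at 1.56 Å (bond order 0.78), C8-Br3 at 3.16 Å (0.03).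

What remains is the height of the hill. The optimised saddle point stands for a 12.6 kcal/mol barrier in electronic energy above the complex of the two partners at B3LYP-D3(BJ)/ma-def2-SVP (with p functions on hydrogen) in a conductor-like polarizable continuum model of acetonitrile. A second energy evaluation on the same geometries yields a 17.6 kcal/mol barrier in electronic energy above the complex of the two partners at ωB97M-V/def2-TZVP//B3LYP-D3(BJ)/ma-def2-SVP (with p functions on hydrogen) in a conductor-like polarizable continuum model of acetonitrile.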